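Take the structures as drawn: `COc1ccc(/[CH:2]=[CH:3]\[O:6][CH2:7][C:5]#[CH:4])cc1>>COc1ccc([C@H:2]([CH:4]=[C:5]=[CH2:7])[CH:3]=[O:6])cc1`. C2 carries a benzene ring with a methoxy group para to it, and C2 is double-bonded to C3. C3 holds O6, O6 is joined to the methylene carbon C7, and C7 leads to C5, which is triple-bonded to the terminal C4. To reach the product, C2-C4 forms and O6-C7 breaks. C3-O6 rises to a double bond, C7-C5 rises to a double bond, C4-C5 drops to a double bond, and C2-C3 drops to a single bond. At the transition state the reacting atoms form a ring of six atoms. As drawn, from left to right, this step is a propargyl Claisen-type [3,3]-sigmatropic rearrangement to an allene.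

What height should one expect from this? The forecaster reasoned that no charges would separate and no intermediate would intervene, so the barrier should be of the usual height for such a step. The forecaster thought the alkyne end a slightly poorer partner than an alkene because its in-plane pi bond must bend toward C2 and an allene is produced. C2 should also lose part of its conjugation with the ring as it pyramidalizes, so the aryl group would at most raise the barrier slightly. The forecaster argued that a strong carbonyl pi bond and a carbon-carbon single bond should replace a carbon-oxygen single bond and a carbon-carbon pi bond. The allene and the lost conjugation of the ring should oppose that gain. The forecaster concluded that the step should stay downhill but less so than a simple allyl case.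

What exactly is being counted? Unless something else is named, an energy here is an electronic energy at ωB97M-V/def2-TZVP on geometries from B3LYP-D3(BJ)/def2-SVP in the gas phase, and a barrier is counted from the reactant at its lowest located minimum. The saddle point then stands at a barrier of 33.2 kcal/mol in electronic energy above the reactant at its lowest located minimum at ωB97M-V/def2-TZVP//B3LYP-D3(BJ)/def2-SVP in the gas phase. The blind forecast of 31.0 kcal/mol for the barrier in electronic energy above the reactant at its lowest located minimum at ωB97M-V/def2-TZVP//B3LYP-D3(BJ)/def2-SVP in the gas phase was 2.2 kcal/mol too low.

Does that height depend on the kind of energy? Zero-point energy enters next, with a barrier of 31.2 kcal/mol in electronic energy with zero-point energy above the reactant at its lowest located minimum at ωB97M-V/def2-TZVP//B3LYP-D3(BJ)/def2-SVP in the gas phase. On the optimisation's own footing, going from electronic energy to electronic energy with zero-point energy at B3LYP-D3(BJ)/def2-SVP in the gas phase lowers the barrier, counted from the reactant at its lowest located minimum, by 2.0 kcal/mol. Enthalpy comes next, with a barrier of 30.9 kcal/mol in enthalpy above the reactant at its lowest located minimum at ωB97M-V/def2-TZVP//B3LYP-D3(BJ)/def2-SVP in the gas phase. Its counterpart is plain: going from electronic energy to enthalpy at B3LYP-D3(BJ)/def2-SVP in the gas phase lowers the barrier, counted from the reactant at its lowest located minimum, by 2.3 kcal/mol. Free energy follows, where the calculation has a barrier of 33.0 kcal/mol in free energy (harmonic, 1 atm) above the reactant at its lowest located minimum at ωB97M-V/def2-TZVP//B3LYP-D3(BJ)/def2-SVP in the gas phase. Here too there is a counterpart: going from electronic energy to free energy (harmonic, 1 atm) at B3LYP-D3(BJ)/def2-SVP in the gas phase moves the barrier, counted from the reactant at its lowest located minimum, by 0.2 kcal/mol, which counts as about the same. Treating the low modes separately yields a barrier of 32.2 kcal/mol in free energy (low modes after Grimme, 1 atm) above the reactant at its lowest located minimum at ωB97M-V/def2-TZVP//B3LYP-D3(BJ)/def2-SVP in the gas phase.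

The standard state of a free energy for a dissolved species is the concentration to which that species is referred. With that reference the harmonic treatment yields a barrier of 33.0 kcal/mol in free energy (harmonic, 1 M) above the reactant at its lowest located minimum at ωB97M-V/def2-TZVP//B3LYP-D3(BJ)/def2-SVP in the gas phase. The low-mode treatment stands at a barrier of 32.2 kcal/mol in free energy (low modes after Grimme, 1 M) above the reactant at its lowest located minimum at ωB97M-V/def2-TZVP//B3LYP-D3(BJ)/def2-SVP in the gas phase.

And does the height depend on the method, with the geometries held fixed? With the saddle point and the minima on both sides kept as optimised at B3LYP-D3(BJ)/def2-SVP, the barrier in electronic energy above the reactant at its lowest located minimum in the gas phase comes to 27.1 kcal/mol at B3LYP-D3(BJ)/def2-SVP, 30.1 kcal/mol at PBE0-D3(BJ)/def2-SVP, 34.4 kcal/mol at ωB97X-D/def2-SVP and 33.2 kcal/mol at ωB97M-V/def2-TZVP. Taken one at a time, going from B3LYP-D3(BJ)/def2-SVP to PBE0-D3(BJ)/def2-SVP//B3LYP-D3(BJ)/def2-SVP, in electronic energy in the gas phase, raises the barrier, counted from the reactant at its lowest located minimum, by 3.0 kcal/mol. Going from B3LYP-D3(BJ)/def2-SVP to ωB97X-D/def2-SVP//B3LYP-D3(BJ)/def2-SVP, in electronic energy in the gas phase, raises the barrier, counted from the reactant at its lowest located minimum, by 7.3 kcal/mol.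

Where does the step lead? The optimisation's own method has a -19.0 kcal/mol reaction energy in electronic energy between the minima at the two ends of the path at B3LYP-D3(BJ)/def2-SVP in the gas phase. The path ends with a -19.3 kcal/mol reaction energy in electronic energy between the minima at the two ends of the path at ωB97M-V/def2-TZVP//B3LYP-D3(BJ)/def2-SVP in the gas phase. The two sides show a -20.4 kcal/mol reaction energy in electronic energy between the separate, relaxed molecules of the two sides at ωB97M-V/def2-TZVP//B3LYP-D3(BJ)/def2-SVP in the gas phase. The blind forecast of -9.0 kcal/mol for the reaction energy in electronic energy between the separate, relaxed molecules of the two sides at ωB97M-V/def2-TZVP//B3LYP-D3(BJ)/def2-SVP in the gas phase was 11.4 kcal/mol too high.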